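How far apart do the barriers from two kinds of calculation lie for this step, `C[CH:3]=[C:7]=O.O=[C:4]=[CH:9]C(F)(F)F>>C[C@H:3]1[C:7](=O)[C@H:9](C(F)(F)F)[C:4]1=O`, and what do I allow for on a next step of its class?

The bonds to be made are C3-C4 and C7-C9. C3-C7 drops to a single bond, and C9-C4 drops to a single bond. The step drawn here, read from left to right, is a [2+2] cycloaddition of two ketenes to a cyclobutane-1,3-dione.

Take the left-hand molecule, methylketene. A methyl group sits on C3, which also carries one hydrogen. The double bond C3-C7 joins it to C7, and C7 holds its oxygen by a second double bond. C7 carries no hydrogen.

The right-hand molecule, trifluoromethylketene, is built the same way. C9 carries one hydrogen and the trifluoromethyl group, the double bond C9-C4 joins it to C4, and C4 holds its oxygen by a double bond. Each molecule offers one carbon with a substituent, C3 and C9, and one carbon with an oxygen, C7 and C4.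

Now look at how the drawing pairs these atoms. The pairing is crosswise: C3, with its methyl group, bonds to C4, the oxygen-bearing carbon of the partner. C7, the oxygen-bearing carbon of methylketene, bonds to C9, with its trifluoromethyl group.

What is new in the product is a four-membered ring, running C3, C7, C9, C4. Its two carbonyl groups stand at C7 and C4. C3 now bears the methyl group and its hydrogen between two ring bonds, C9 the trifluoromethyl group and its hydrogen, and both are drawn as stereocentres.

Both barriers are electronic energies in the gas phase, counted from the separated molecules, on geometries from B3LYP-D3(BJ)/def2-SVP. At B3LYP/def2-SVP this step's barrier is 18.0 kcal/mol, at B3LYP-D3(BJ)/def2-SVP 12.6 kcal/mol: a move by -5.4 kcal/mol. Among the 99 steps of its class computed alike the median move is -6.1 kcal/mol; between -8.0 kcal/mol and -4.8 kcal/mol lie eight of ten: this step lies inside that span. The barrier at B3LYP/def2-SVP with the class's median added came within 1.9 kcal/mol of the barrier at B3LYP-D3(BJ)/def2-SVP in eight of ten or more of these steps: allow for as much on a next step of the class. On this step itself 18.0 kcal/mol with the median added gives 11.9 kcal/mol, 0.7 kcal/mol from the 12.6 kcal/mol at B3LYP-D3(BJ)/def2-SVP: within that allowance; with nothing added the two barriers lie 5.4 kcal/mol apart; this step is one of the 99 steps counted.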